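In `C[S@@:7]([CH2:5][C:4](Br)=[CH2:3])=[O:1]>>C[S:7][O:1][CH2:3][C:4](Br)=[CH2:5]`, the bond to be made is C3-O1 and the bond to be broken is C5-S7. The step drawn here, read from left to right, is a [2,3]-sigmatropic rearrangement of an allylic sulfoxide or selenoxide (the Mislow-Evans type). The reactant is a sulfoxide: S7 carries a methyl group, O1 through a double bond, and the methylene carbon C5. C5 is joined to C4, which bears a bromine atom and is doubly bonded to the terminal methylene carbon C3. The product is a sulfenate ester: S7 carries its methyl group and O1, and O1 is joined to the methylene carbon C3. C3 is bonded to the bromine-bearing carbon C4, and C5 is now a terminal methylene carbon. S7-O1 drops to a single bond, C3-C4 drops to a single bond, and C4-C5 rises to a double bond. The sulfur of the reactant is drawn as a stereocentre; the sulfur of the product is drawn with no configuration. At the transition state the reacting atoms S7, O1, C3, C4 and C5 form a ring of five atoms. Only the level of the energy changes: the geometries are those of B3LYP-D3(BJ)/def2-SVP; reaction energies are differences between the reactant and the product, each at its lowest located minimum; all energies are electronic energies in the gas phase. From B3LYP-D3(BJ)/def2-SVP to ωB97M-V/def2-TZVP this step's reaction energy goes from -9.4 kcal/mol to 0.8 kcal/mol: a shift of +10.2 kcal/mol; so the reaction energy changes sign with the level. In this class, with 139 steps counted, the median shift is +8.8 kcal/mol, with eight of ten between +2.1 kcal/mol and +10.7 kcal/mol; this step, one of those counted, lies inside that span. With a further step of this class in hand, the reaction energy at ωB97M-V/def2-TZVP is estimated as the one at B3LYP-D3(BJ)/def2-SVP plus 8.8 kcal/mol, allowing 6.7 kcal/mol, as far as that span reaches from the median; what the margin covers is the shift's spread among the counted steps, not the error of either level. For this step the rule yields -9.4 kcal/mol plus 8.8 kcal/mol, that is -0.6 kcal/mol, where ωB97M-V/def2-TZVP gives 0.8 kcal/mol; the difference, 1.4 kcal/mol, is inside the margin.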